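Let us put the step on the board: `N(C[CH:7]=[CH2:2])(c1[c:8]c(/N=N/c2c(c(C)nn2-c2ccccc2)C#N)cc(Cl)c1O)C(CC)=O>>[c:8]12[C@H:7]([CH2:2])CN(C(CC)=O)c2c(c(cc1/N=N/c1n(nc(C)c1C#N)-c1ccccc1)Cl)O`. We need C7-C8 as the one bond that forms. No bond breaks as drawn, and C2-C7 becomes a single bond. As drawn, the step is an attack of an aryl radical on an allyl group that makes a five-membered ring.

What sits around the reacting atoms? C8 is the ring carbon with the open valence. On one side it has the carbon bearing the azo link to the cyano-substituted pyrazole, and on the other the carbon bearing the amide nitrogen. That nitrogen carries the propanoyl group and the allyl chain, in which C7 is the inner alkene carbon and C2 the terminal methylene. The hydroxy group and the chlorine stand on the next two ring carbons beyond the nitrogen-bearing carbon. In the product C7 carries a hydrogen and C2, and the unpaired electron sits on C2, a methylene outside the new ring.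

That leaves us with some open questions. How far apart are C7 and C8 at the transition state? How much has C2-C7 stretched there? How high does the barrier lie, and what is the energy of the whole step?

Let us take the forming bond, where the calculation shows a C7-C8 length of 2.28 Å in the transition state, and C7-C8 measuring 1.52 Å at the path's end. On the alkene side the optimised structures have C2-C7 measuring 1.33 Å in the path's first minimum, C2-C7 measuring 1.35 Å in the transition state and C2-C7 measuring 1.48 Å at the path's end.

Now we turn to the energies: the scale is gas-phase electronic energy, from the path's first minimum. Energies and structures were computed with OrbMol v2, which is a neural network potential. For this step the computation shows a barrier that comes to 2.5 kcal/mol. The step as a whole comes with a reaction energy of -31.3 kcal/mol between the minima at either end. One starting conformer stands behind the barrier. The potential approximates ωB97M-V with def2-TZVPD.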